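In `C[Si](C)(C)O/[C:6]([C:9](C)=[O:8])=[C:5](\C)[CH3:1]>>C[Si](C)(C)O/[C:6](=[C:9](\C)[OH:8])[C:5](C)=[CH2:1]`, H1-O8 forms and H1-C1 breaks. The step drawn here, read from left to right, is a [1,5] sigmatropic shift of hydrogen from a methyl group, cis to the carbonyl group, to the oxygen of an enone or enal, giving a dienol. The reactant, `C[C:9](=[O:8])[C:6](O[Si](C)(C)C)=[C:5](C)[CH3:1]`, is an enone. O8 is its carbonyl oxygen, double-bonded to C9, and C9 also carries a methyl group and is joined to C6. C6 bears a trimethylsilyloxy group and is double-bonded to C5. C5 bears two methyl groups; C1 is the carbon of one of them, and H1 is one of its three hydrogens. The atoms C1, C5, C6, C9 and O8 make up a chain of five, and H1 passes from one end of that chain to the other. The product, `[CH2:1]=[C:5](C)/[C:6](O[Si](C)(C)C)=[C:9](/C)[OH:8]`, is a dienol. Along the chain, C1-C5 rises to a double bond, C5-C6 drops to a single bond, C6-C9 rises to a double bond, and C9-O8 drops to a single bond. On the product side, C1 is a methylene end, C5 bears a methyl group, C6 bears the trimethylsilyloxy group, and C9 bears a methyl group and the hydroxyl group made up of O8 and the former H1. A reaction energy is the difference between the reactant and the product, each at its lowest located minimum; the comparison is of electronic energies in the gas phase; only the level of the energy changes: the geometries are those of B3LYP-D3(BJ)/def2-SVP. For this step the calculation gives a reaction energy of 10.6 kcal/mol at M06-2X/def2-TZVP and of 12.0 kcal/mol at ωB97M-V/def2-TZVP; that is a shift of +1.4 kcal/mol. In this class, with 153 steps counted, shifts run from +1.5 kcal/mol to +2.0 kcal/mol in eight cases of ten, with a median of +1.8 kcal/mol; this step, one of those counted, lies under that span. For a further step in this class, add 1.8 kcal/mol to the value at M06-2X/def2-TZVP, and the result estimates its reaction energy at ωB97M-V/def2-TZVP, with a margin of 0.3 kcal/mol, that span's farthest reach from its median; the margin is on the shift between the two levels alone, not on how accurate either level is. For this step the rule yields 10.6 kcal/mol plus 1.8 kcal/mol, that is 12.4 kcal/mol, against 12.0 kcal/mol at ωB97M-V/def2-TZVP, a gap of 0.4 kcal/mol, outside the margin.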